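Let us put the structure on the board, `[H]/[N:1]=[C:6](\C)[CH:7](C)[NH:3][CH3:9]`, and begin where the forecaster began. The forecaster pictured the reacting atoms as a closed loop through which a hydrogen is handed across while the molecule falls apart. We can trace that loop from the drawing. N1 is doubly bonded to C6, C6 is joined to C7, C7 carries the amino nitrogen N3, N3 carries the methyl carbon C9, and C9 bears H9. If H9 reaches N1, the ring at the transition state has six atoms. The bonds to watch are these: N1-H9 forms, H9-C9 breaks, C7-N3 breaks. What leaves is `C=N`, and what stays is `C/C=C(/C)N`.

Now the reasoning toward the guesses. The forecaster reasoned that the lone pair on N3 would steady C9 as H9 departs toward N1, and it reasoned that this help should make the step easier than an all-carbon relative. The forecaster argued that a bond from carbon to hydrogen must still be given up inside the ring, so the barrier should stay in the range of thermal fragmentations of this kind. For the geometry, the forecaster expected C7-N3 to be stretched well past its resting length but still holding. The hydrogen was expected to sit about midway between C9 and N1. On the place of the saddle point the forecaster wavered, and its committed guess was central.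

We turn to the optimised structures, and we take the hydrogen's old bond as our starting question. Its resting value is H9-C9 at 1.11 Å at the reactant end of the path, and at the saddle point we find H9-C9 at 1.70 Å at the transition state. For that distance, the forecast of 1.35 Å for H9-C9 is 0.35 Å shorter than the calculated value. On the other side of the hydrogen we have N1-H9 at 1.11 Å, to be set beside N1-H9 at 1.02 Å at the product end of the path.

Next we ask about the bond that holds the two fragments to each other. The calculation starts from C7-N3 at 1.47 Å at the reactant end of the path and arrives at C7-N3 at 1.78 Å at the transition state. The forecast of 2.10 Å for C7-N3 is 0.32 Å longer than the calculated value.

Lengths are one measure, and we want a second one, which needs a convention: the bond orders are of Wiberg's kind, in the IAO basis and the charges are IAO charges, at B3LYP-D3(BJ)/def2-SVP. In those terms, H9-C9 has made 77% of its change in bond order at the transition state, and N1-H9 has made 78% of its change in bond order. For the bond between the fragments, C7-N3 has made 39% of its change in bond order. Side by side, the bond order of C7-N3 at the transition state, 0.61, is larger than that of H9-C9, 0.22. As for the sequence, along the path H9-C9 changes before C7-N3, and along the path the bonds change in one stage. Averaged over the ring's forming and breaking bonds, the three forming and breaking bonds have made 64% of their change in bond order on average at the transition state. Where does that place the saddle point on the way from reactant to products? The blind forecast that the transition state would be central does not hold: the saddle point is late.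

What remains is the height of the climb, and before we write an energy on the board we fix what it means: unless something else is named, an energy here is an electronic energy at ωB97M-V/def2-TZVP on geometries from B3LYP-D3(BJ)/def2-SVP in the gas phase, and a barrier is counted from the minimum at the reactant end of the path. Between the two ends of the path the computed difference is a 13.4 kcal/mol reaction energy in electronic energy between the minima at the two ends of the path at ωB97M-V/def2-TZVP//B3LYP-D3(BJ)/def2-SVP in the gas phase. For the climb itself the calculation gives a 52.6 kcal/mol barrier in electronic energy above the minimum at the reactant end of the path at ωB97M-V/def2-TZVP//B3LYP-D3(BJ)/def2-SVP in the gas phase. Against that number, the blind forecast of 38.0 kcal/mol for the barrier in electronic energy above the minimum at the reactant end of the path at ωB97M-V/def2-TZVP//B3LYP-D3(BJ)/def2-SVP in the gas phase lies 14.6 kcal/mol under the calculated value.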